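Which atoms react, and which groups sit on them? The structures as drawn carry the answer: `C[N+:2](=[CH2:6])[N-:8]C(=O)C(F)(F)F.Cl[C:7]#[CH:9]>>C[N:2]1[CH2:6][C:7](Cl)=[CH:9][N:8]1C(=O)C(F)(F)F`.

As drawn, from left to right, this step is a 1,3-dipolar cycloaddition of an azomethine imine to an alkyne.

What does the azomethine imine hold at its reacting atoms? It has a chain of three atoms: C6, N2 and N8. C6 is a methylene end, with two hydrogens, and a double bond joins it to N2. N2 stands in the middle of the chain, carries the formal positive charge and bears a methyl group. N8 carries the formal negative charge, and its one substituent is a carbonyl carbon. That carbonyl carbon in turn bears a trifluoromethyl group.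

And the alkyne? It has two carbons, C7 and C9, joined by a triple bond. C7 bears a chlorine atom and C9 bears a hydrogen atom.

Which end meets which? The labels pair them. The methylene end C6 meets the chlorine-bearing C7, and C6-C7 forms as a new bond. The nitrogen N8 meets the hydrogen-bearing C9, and N8-C9 forms as a new bond in the same step.

What becomes of the bonds already present? C6-N2 drops to a single bond. C7-C9 drops to a double bond. The bond between the two nitrogens is drawn single on both sides. The chlorine, the methyl group and the carbonyl group with its trifluoromethyl group all stay on the atoms that held them.

What is new in the product? It holds a five-membered ring of two adjacent nitrogens and three carbons, with three ring atoms from the azomethine imine and two from the alkyne. Both formal charges are gone.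

Counted from the separated molecules; in this class two molecules meet at the saddle point; all at B3LYP-D3(BJ)/def2-SVP in the gas phase, the geometries and harmonic frequencies too. The energy that vibrations keep at absolute zero, the zero-point energy, differs between starting point and saddle point: that difference is added. A correction of +0.8 kcal/mol leads from 7.5 kcal/mol in electronic energy to 8.3 kcal/mol with zero-point energy. Four in five of 54 counted reactions of the class show a correction from +0.7 kcal/mol to +1.2 kcal/mol, median +1.0 kcal/mol. Among these reactions a correction of +1.0 kcal/mol brought the electronic barrier to the one with zero-point energy, within a margin of 0.3 kcal/mol, in at least four cases in five. This reaction's own sum, 8.5 kcal/mol, misses the computed 8.3 kcal/mol by 0.2 kcal/mol: inside the margin.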